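The bonds to be made and broken are read off the named atoms of `CS[C:2]([O:1][CH2:3][CH2:4]C)=[S:9]>>C[CH:4]=[CH2:3].CS[C:2](=[O:1])[SH:9]`. As drawn, from left to right, this step is a Chugaev elimination. The left side holds one molecule, a xanthate ester: C2 carries a double bond to S9, a single bond to O1 and a methylthio group, and O1 carries a propyl chain through its methylene carbon C3. The next carbon of that chain, C4, bears H4 and the terminal methyl group. The right side holds two molecules. One is propene, with its methyl group on C4. The other is the methyl monoester of dithiocarbonic acid, in which C2 bears O1, S9 and a methylthio group. On the product side, H4-S9 forms; H4-C4 breaks, and C3-O1 breaks. C4-C3 rises to a double bond, O1-C2 rises to a double bond, and C2-S9 drops to a single bond. All energies are electronic energies in the gas phase; one set of geometries, optimised at B3LYP-D3(BJ)/def2-SVP, serves both levels; a reaction energy is the difference between the separate, relaxed molecules of the two sides. From B3LYP-D3(BJ)/def2-SVP to ωB97M-V/def2-TZVP this step's reaction energy goes from 14.4 kcal/mol to 11.8 kcal/mol, a shift of -2.6 kcal/mol. Within the class, over 148 counted steps, shifts run from -3.2 kcal/mol to -0.7 kcal/mol in eight cases of ten, with a median of -2.2 kcal/mol; among those counted, this step lies inside that span. As to a further step of the class, take 2.2 kcal/mol off the value at B3LYP-D3(BJ)/def2-SVP, and the result estimates that step's reaction energy at ωB97M-V/def2-TZVP, allowing 1.5 kcal/mol, as far as that span reaches from the median; what the margin covers is the shift's spread among the counted steps, not the error of either level. On this step: 14.4 kcal/mol less 2.2 kcal/mol gives 12.2 kcal/mol; the calculation at ωB97M-V/def2-TZVP has 11.8 kcal/mol, 0.4 kcal/mol away, inside the margin.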